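`C[C:8](=O)[O:4]/[CH:2]=[CH:3]\[CH:1]=[N:9]\c1cccc(Cl)c1>>C[C:8](=O)[N:9](c1cccc(Cl)c1)/[CH:1]=[CH:3]\[CH:2]=[O:4]`

`C[C:8](=O)[O:4]/[CH:2]=[CH:3]\[CH:1]=[N:9]\c1ccncc1>>C[C:8](=O)[N:9](c1ccncc1)/[CH:1]=[CH:3]\[CH:2]=[O:4]`

Taken from left to right as drawn, each of the two reactions is a 1,5-shift of an acyl group from oxygen to nitrogen.

The single change between the two structures is the ring on N9. The 3-chlorophenyl member carries a benzene ring there, with a chlorine on the second ring atom along from the carbon bonded to N9. The 4-pyridyl member carries a six-membered ring with a nitrogen in it, and that ring nitrogen is the third ring atom along from the carbon bonded to N9.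

On the left-hand side of each reaction stands an open chain. An acetyl group is attached through its carbonyl carbon C8 to O4, O4 sits on C2, C2 is doubly bonded to C3, C3 is joined to C1, and C1 is doubly bonded to N9.

On the right-hand side, the acetyl group sits on N9, which now carries three single bonds: to C8, to C1 and to the ring. O4 is the carbonyl oxygen of an aldehyde end at C2.

In both reactions the new bond is N9-C8, and O4-C8 is lost. C1-C3 rises to a double bond and C2-O4 rises to a double bond. N9-C1 drops to a single bond and C3-C2 drops to a single bond.

The changed ring is bonded directly to N9 on both sides, so it stands on an atom whose bonds change. The chlorine and the ring nitrogen stand further off, out on the ring.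

Reactants and products keep the structures optimised at B3LYP-D3(BJ)/def2-SVP, at whichever level their energy is computed; the reaction energies compared are electronic ones, for the gas phase; for both members the reaction energy is taken between the reactant and the product, each at its lowest located minimum, right-hand side less left-hand side; lower means more negative or less positive, and a lower member is named only where the two differ by more than 1.0 kcal/mol.

The 3-chlorophenyl member has a reaction energy of 3.7 kcal/mol at B3LYP/def2-SVP, the 4-pyridyl member one of 4.7 kcal/mol: too close to call, the difference being 1.0 kcal/mol.

At B3LYP-D3(BJ)/def2-SVP the reaction energy of the 3-chlorophenyl member is -1.5 kcal/mol and that of the 4-pyridyl member -0.3 kcal/mol: a difference of 1.2 kcal/mol, and the 3-chlorophenyl member lies lower.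

Subtracting the 3-chlorophenyl member's reaction energy from the 4-pyridyl member's gives the energy of a formal exchange: the 4-pyridyl member's reaction forwards, the 3-chlorophenyl member's backwards.

From B3LYP/def2-SVP to B3LYP-D3(BJ)/def2-SVP, -5.2 kcal/mol is the shift of the 3-chlorophenyl member's reaction energy and -5.0 kcal/mol that of the 4-pyridyl member's; the difference reads +1.0 kcal/mol at B3LYP/def2-SVP and +1.2 kcal/mol at B3LYP-D3(BJ)/def2-SVP and so changes by 0.2 kcal/mol.

Within the class (170 counted pairs from 149 reactions), a reaction energy shifts by 2.9 kcal/mol in the median, a difference by 0.6 kcal/mol (sizes only); eight in ten differences change by 2.2 kcal/mol at most; ranking is possible at B3LYP/def2-SVP for 112 pairs: at B3LYP-D3(BJ)/def2-SVP the ranking comes out the same in 101, opposite in none, too close to call in 11; the pairs counted for the class include this pair.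

Looking ahead to the next pair of this class, take the difference at B3LYP-D3(BJ)/def2-SVP to be its value at B3LYP/def2-SVP: within 2.2 kcal/mol of that value eight times out of ten; the lower member stays the lower in 101 of 112 pairs that can be ranked; single reaction energies are shifted at least twice as much, 2.9 kcal/mol against 0.6 kcal/mol in the median; agreement between the two settings is counted; the accuracy of either level is a separate matter.

The rule, applied to this pair, misses by 0.2 kcal/mol, within the 2.2 kcal/mol allowed; the call is too close at B3LYP/def2-SVP; at B3LYP-D3(BJ)/def2-SVP the lower reaction energy belongs to the 3-chlorophenyl member.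

How often such an estimate holds was counted on some computed cases of the class; for further cases it may hold less often.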